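`CC[C:3]#[N+:6][N-:5]C.CO[C:4]#[CH:7]`

An ethyl group sits on C3 and a methyl group on N5 of `CC[C:3]#[N+:6][N-:5]C`, and a methoxy group sits on C4 of `CO[C:4]#[CH:7]`, whose other alkyne carbon, C7, carries a single hydrogen. The reaction as drawn takes these two molecules to `CC[c:3]1[n:6][n:5](C)[cH:7][c:4]1OC`. The step drawn here, read from left to right, is a 1,3-dipolar cycloaddition of a nitrile imine to an alkyne. In the nitrile imine the three reacting atoms form a chain: C3 is triple-bonded to N6, and N6 is bonded to N5. Formal charges are drawn on the two nitrogens, plus on N6 and minus on N5. Besides that triple bond, C3 holds just its ethyl group; N5 has its methyl group and its link to N6. The alkyne brings two carbons, C4 and C7, joined by a triple bond, with the oxygen of the methoxy group attached directly to C4. Each end of the chain needs a carbon of the alkyne. As drawn, C3 pairs with C4 and N5 pairs with C7, so C3-C4 and N5-C7 are the two bonds that form, and no bond breaks. C3-N6 and C4-C7 still join the same atoms, drawn triple on the left and as ring bonds on the right. The product is a neutral five-membered ring of three carbons and two nitrogens bonded to each other. In it the ethyl group on C3 and the methoxy group on C4 stand on neighbouring ring carbons, the methyl group stays on N5, C7 keeps its hydrogen, and N6 carries no group. Geometries from B3LYP-D3(BJ)/def2-SVP; on them electronic energies in the gas phase, barriers from the separated molecules. +2.5 kcal/mol: by so much this step's barrier moves from B3LYP-D3(BJ)/def2-SVP, 3.7 kcal/mol, to B3LYP-D3(BJ)/def2-TZVP, 6.2 kcal/mol. For that change the class's median is +2.5 kcal/mol over 103 steps computed alike; eight of ten lie between +2.0 kcal/mol and +3.6 kcal/mol; this step lies inside that span. What to allow for on a next step of this class computed alike: 1.1 kcal/mol around the barrier at B3LYP-D3(BJ)/def2-SVP with the class's median added, as in eight of ten or more of these steps. For this step too the sum came within the allowance: 6.2 kcal/mol, 0.0 kcal/mol from its barrier at B3LYP-D3(BJ)/def2-TZVP; with nothing added the two barriers lie 2.5 kcal/mol apart; this step is itself among the 103 steps counted.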